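Start with what you can read off the drawing, `c1ccc([C:2]([CH:1]=[C:7]=[O:9])=[O:5])cc1.C[N:3]=[CH2:8]>>C[N:3]1[C:7](=[O:9])[CH:1]=[C:2](c2ccccc2)[O:5][CH2:8]1`: a phenyl ring sits on C2, right beside the carbonyl oxygen O5; one hydrogen sits on C1; a methyl group sits on N3; and two hydrogens sit on C8. As drawn, from left to right, this step is a [4+2] cycloaddition of an alpha-oxoketene with an imine to a 2,3-dihydro-1,3-oxazin-4-one.

What are the two molecules on the left? `[O:9]=[C:7]=[CH:1][C:2](=[O:5])c1ccccc1` has C1 between two carbons: C2, which carries O5, and the ketene carbon C7, which carries O9. `[CH2:8]=[N:3]C` is an imine, with N3 double-bonded to the methylene carbon C8. And on the right? `C[N:3]1[CH2:8][O:5][C:2](c2ccccc2)=[CH:1][C:7]1=[O:9]` is a six-membered ring of N3, C7, C1, C2, O5 and C8, with O9 as the carbonyl oxygen on C7. In it, N3 has three carbon neighbours, and C8 stands between O5 and N3.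

Which bonds are new? O5-C8 forms, and C7-N3 forms. Which are gone? The drawing has two bonds that form and none that breaks. Three double bonds of the left side change instead: O5-C2 drops to a single bond, C1-C7 drops to a single bond, and C8-N3 drops to a single bond. C2-C1 rises to a double bond.

One set of geometries, optimised at B3LYP-D3(BJ)/def2-SVP, serves both levels; the comparison is of electronic energies in the gas phase; each reaction energy is taken between the separate, relaxed molecules of the two sides. At B3LYP-D3(BJ)/def2-SVP this step's reaction energy is -43.8 kcal/mol; at ωB97M-V/def2-TZVP it is -39.9 kcal/mol: a shift of +3.9 kcal/mol. Within the class, over 40 counted steps, the median shift is +5.5 kcal/mol and eight of ten fall between +2.3 kcal/mol and +6.3 kcal/mol; among those counted, this step lies inside that span. Given a further step of the class, add 5.5 kcal/mol to the value at B3LYP-D3(BJ)/def2-SVP, and the result estimates that step's reaction energy at ωB97M-V/def2-TZVP, give or take 3.2 kcal/mol, as far as that span reaches from the median; that margin is on the change of level alone. Applied to this step, the rule turns -43.8 kcal/mol into -38.3 kcal/mol (plus 5.5 kcal/mol); the calculation at ωB97M-V/def2-TZVP has -39.9 kcal/mol, 1.6 kcal/mol away, inside the margin.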